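`C[C:5](=O)[CH2:8]/[C:2](N)=[N:4]/O`

Groups at the reacting atoms, read off the drawing: C8 is a methylene carbon with two hydrogens, sitting between the ketone carbon C5 and C2, and C2 carries an amino group and a double bond to N4, which carries a hydroxyl group: `C[C:5](=O)[CH2:8]/[C:2](N)=[N:4]/O>>C[C:5](=O)[N:4](O)[C:2](N)=[CH2:8]`.

A class means here the same pattern of bonds that form, break or change their order, between the same elements; its members are steps of two public data sets, computed anew.

The molecule on the left is an open chain with no ring. C5 bears a methyl group and a carbonyl oxygen, and its third neighbour is C8. C2 has three neighbours: C8, the amino nitrogen and N4. N4 has two: C2 and the hydroxyl oxygen.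

Four atoms take part, and they stand in a row: C5, C8, C2, N4. The ends of that row, C5 and N4, have no bond between them in the reactant. The amino group on C2, the hydroxyl group on N4, the methyl group and carbonyl oxygen on C5, and the two hydrogens on C8 all stay on their atoms from left to right. No hydrogen changes its atom.

Four bonds change. C5-N4 forms. C8-C5 breaks. C8-C2 rises to a double bond, and C2-N4 drops to a single bond. At the saddle point the reacting atoms C5, C8, C2 and N4 form a ring of four atoms.

What is new in the product, `[CH2:8]=[C:2](N)[N:4](O)[C:5](C)=O`: the acetyl unit now sits on N4, which bears C5, C2 and the hydroxyl group, all by single bonds, and C8 is a terminal methylene, double-bonded to C2.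

Electronic energies in the gas phase, barriers from the minimum at the reactant end of the path; both levels on geometries from B3LYP-D3(BJ)/def2-SVP.

At M06-2X/def2-TZVP this step's barrier is 46.3 kcal/mol, at ωB97M-V/def2-TZVP 46.5 kcal/mol: a move by +0.2 kcal/mol.

Over 282 steps of the class, computed alike, that change has a median of -0.1 kcal/mol; its middle eight tenths run from -0.8 kcal/mol to +1.0 kcal/mol: this step lies inside that span.

The class's median move, -0.1 kcal/mol, is small: what counts on a next step of this class computed alike is the allowance: the barrier at M06-2X/def2-TZVP with the median added came within 1.1 kcal/mol of the barrier at ωB97M-V/def2-TZVP in eight of ten or more of these steps.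

On this step itself 46.3 kcal/mol with the median added gives 46.2 kcal/mol, 0.3 kcal/mol from the 46.5 kcal/mol at ωB97M-V/def2-TZVP: within that allowance; without the median added the miss is 0.2 kcal/mol; this step is itself among the 282 steps counted.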